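The question set: trace the step `O=S(=O)(c1ccccc1)[N:1]=[N+:9]=[N-:2].FC(F)(F)[C:3]#[CH:6]>>O=S(=O)(c1ccccc1)[n:1]1[n:9][n:2][c:3](C(F)(F)F)[cH:6]1` along its path from the reactant end to the product end, and state where its transition state lies and how high its barrier is.

The azide is a chain of three nitrogens. Its inner end, N1, is bonded to the sulfur of the phenylsulfonyl group, so the sulfur with its two oxygens and its phenyl ring stands right next to a reacting atom. N9 is the middle nitrogen and carries the formal positive charge. N2 is the outer nitrogen, carries the formal negative charge and bears no substituent. The alkyne has two carbons joined by a triple bond: C3 carries the trifluoromethyl group and C6 carries a hydrogen atom.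

Two bonds form, N1-C6 and N2-C3. The drawn product holds a five-membered ring of three nitrogens and two carbons. The trifluoromethyl group stands on the ring carbon bonded to N2, and the hydrogen stands on the ring carbon bonded to N1, the nitrogen that keeps the sulfonyl group. C6-C3 is drawn as a triple bond in the alkyne and as a ring bond in the product; N9-N2 is drawn as a double bond in the azide and as a ring bond in the product. The step drawn here, read from left to right, is a 1,3-dipolar cycloaddition of an azide to an alkyne.

For the path itself, what follows is electronic energy at B3LYP-D3(BJ)/def2-SVP in the gas phase wherever nothing else is named, with each barrier counted from the complex of the two partners. The bond orders are of Wiberg's kind, in the IAO basis. The atoms to watch are N1 and C6 on one side, N2 and C3 on the other. In the calculation, 2% into the stretch of the path in which the bonds change, the electronic energy at B3LYP-D3(BJ)/def2-SVP in the gas phase stands at 13.1 kcal/mol above the complex of the two partners; N1-C6 is 2.42 Å long (bond order 0.08), N2-C3 is 2.57 Å long (0.06).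

Where does the transition state lie? The transition state comes at 31% of the stretch of the path in which the bonds change. How high does the barrier stand? The computed climb comes to a barrier of 19.6 kcal/mol in electronic energy above the complex of the two partners at B3LYP-D3(BJ)/def2-SVP in the gas phase. Beside it stands a barrier of 22.4 kcal/mol in electronic energy above the complex of the two partners at ωB97M-V/def2-TZVP//B3LYP-D3(BJ)/def2-SVP in the gas phase. How far have the forming bonds changed at that saddle point? The two forming bonds have made 23% of their change in bond order at the transition state, on average: by that measure (under 40% early, over 60% late) it is early; where it lies on the way, in per cent of the stretch, is another measure. Along the path the bonds change in one stage.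

Back to N1 and C6, N2 and C3, now on the product side of the transition state. Here the calculation has this: 75% into the stretch of the path in which the bonds change, the electronic energy at B3LYP-D3(BJ)/def2-SVP in the gas phase stands at 16.7 kcal/mol below the complex of the two partners; N1-C6 is 1.62 Å long (bond order 0.95), N2-C3 is 1.71 Å long (0.92). The point at 75% of that stretch is not the path's end: its energy stands 47.7 kcal/mol above the minimum at the product end of the path. The step as a whole comes out with a -64.4 kcal/mol reaction energy in electronic energy between the minima at the two ends of the path at B3LYP-D3(BJ)/def2-SVP in the gas phase.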